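`[Pd+:7]([c:1]1c(CSc2c([nH:5]c(=O)[nH]n2)=O)c(F)ccc1)(<-[P:8](C(C)(C)C)(C(C)(C)C)c1c(cccc1)-c1ccccc1)<-[OH:2][B-:3]([c:4]1ccc(cc1)F)([OH:6])O`

We start with the aryl groups: the ring at C1, with its fluorine and its sulfur-linked side arm, sits on Pd7, and the fluorophenyl ring at C4 sits on B3. `[Pd+:7]([c:1]1c(CSc2c([nH:5]c(=O)[nH]n2)=O)c(F)ccc1)(<-[P:8](C(C)(C)C)(C(C)(C)C)c1c(cccc1)-c1ccccc1)<-[OH:2][B-:3]([c:4]1ccc(cc1)F)([OH:6])O>>[Pd:7](<-[OH:2][B:3]([OH:6])O)([c:4]1ccc(F)cc1)(<-[P:8](C(C)(C)C)(C(C)(C)C)c1ccccc1-c1ccccc1)[c:1]1cccc(F)c1CSc1c([nH:5]c([nH]n1)=O)=O` The step is a transmetalation from boron to palladium. Around the metal we read C1, P8 and O2, and around boron we read C4, O2, O6 and another hydroxyl oxygen. This is a single step of the cycle, from a complex treated as formed. At the start C4 is bound to B3 and already reaches the fourth site on Pd7, and the phosphine is biphenylyl di-tert-butylphosphine, bound through P8. Pd7, O2, B3 and C4 make up the ring we watch. The energies and structures were produced by a neural network potential named OrbMol v2.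

The forecaster saw a cationic palladium facing an electron-rich tetrahedral boronate and treated the step as a charge-neutralising aryl transfer inside a tight ion pair. With the oxygen bridge holding boron beside the metal and the ipso carbon already touching it, little reorganisation seemed necessary, only a slide of the ring through Pd7, O2, B3 and C4. Some cost was expected at the site opposite P8, where the strongly donating phosphine and its tert-butyl groups pressed on the arriving ring, and the fluorine on that ring was taken to dull its nucleophilicity a little. Even so, the forecaster judged the barrier modest, given the pairing of rich boronate and cationic metal. The end state looked clearly downhill, since a strong metal-aryl bond replaced a weak boron-aryl bond, boron relaxed to a trigonal shape and the charge separation vanished, though the adjacent aryl donors and the weak oxygen donation held that back somewhat. The saddle point was placed early to middling, with the thioether side arm left as a spectator.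

Now we read the calculated path, with the saddle point first. At the saddle point the four atoms on Pd7 pair off, C4 across from P8 and O2 across from C1. The bond Pd7-C4 is completed, and C4-B3 is lost. Pd7-C4 goes from 2.44 Å at the start to 2.17 Å at the saddle point and to 2.03 Å at the end, and C4-B3 is 1.65 Å at the start and 1.98 Å in the transition state. The guess of 2.17 Å for the forming bond at the transition state met the computed value, and the guess of 1.90 Å for the breaking bond at the transition state turned out 0.08 Å too short. The angle Pd7-C4-B3 runs from 86° at the start to 76° in the transition structure. Pd7-O2 is 2.15 Å at the start and 2.16 Å in the transition state, and B3-O2 runs from 1.52 Å through 1.46 Å at the saddle point to 1.38 Å. At the saddle point the total of the angles between the oxygens at B3 comes to 341°; it is 330° at the start and 360° at the end. Pd7-C1 stays at 2.00 Å throughout. On the side arm, H5 sits on a ring nitrogen, and O6 sits on boron. The contact H5···O6 runs from 2.0 Å through 5.5 Å at the saddle to 3.8 Å. Barriers start from the first minimum, in gas-phase electronic energy, save where noted. We count a climb of 11.7 kcal/mol in electronic energy to the saddle point. The barrier rests on one starting conformer. For the barrier in electronic energy the forecast came to 9.0 kcal/mol, 2.7 kcal/mol too low. We also write down 9.1 kcal/mol as the free energy of activation at 298 K (low modes after Grimme) and 17.3 kcal/mol in electronic energy for the reverse step. Counted from the start, the final form is 5.6 kcal/mol lower in electronic energy, and in free energy at 298 K, the end minus the start is -8.3 kcal/mol. For the end minus the start in electronic energy the guess came to -16.0 kcal/mol, 10.4 kcal/mol too low. The potential was built to copy ωB97M-V in def2-TZVPD.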